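I start with what is drawn: `CC[C:8]#[N+:5][CH2-:7].C[C:9]#[C:3]C(F)(F)F>>CC[C:8]1=[N:5][CH2:7][C:3](C(F)(F)F)=[C:9]1C`. One partner is `[CH2-:7][N+:5]#[C:8]CC`. C7 is a methylene end on N5, and N5 is triply bonded to C8, which carries an ethyl group. The other partner is `C[C:9]#[C:3]C(F)(F)F`. A triple bond joins C9 to C3. C9 carries a methyl group and C3 carries the trifluoromethyl group. In the second member that partner is `C[C:9]#[C:3]CC`, with an ethyl group on C3 and all else alike. I commit to that reading: the one change stands on C3, an atom that takes on a new bond. C8-C9 forms and C7-C3 forms. The product is `CCC1=NCC(C(F)(F)F)=C1C`, with a five-membered ring.

What would one expect from these structures alone? The forecaster reasoned that the dipole would prefer electron-poor partners. It expected a large orbital gap and a high barrier for the ethyl member. The forecaster reasoned that a trifluoromethyl group on C3 would pull down the empty orbital of the alkyne. It expected the trifluoromethyl member to have the lower barrier. It guessed a definite gap between the two barriers.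

Now I need energies: the setting, unless another is named: electronic energy, ωB97M-V/def2-TZVP//B3LYP-D3(BJ)/def2-SVP, the gas phase, with a barrier measured from the complex of the two partners. The blind forecast that the trifluoromethyl member would have the lower barrier holds: the barrier in electronic energy above the complex of the two partners at ωB97M-V/def2-TZVP//B3LYP-D3(BJ)/def2-SVP in the gas phase for the trifluoromethyl member, 7.7 kcal/mol, is lower than that for the ethyl member, 16.0 kcal/mol. Between the members, the barrier in electronic energy above the complex of the two partners at ωB97M-V/def2-TZVP//B3LYP-D3(BJ)/def2-SVP in the gas phase of the ethyl member lies 8.3 kcal/mol above that of the trifluoromethyl member. As to the size of that gap, the blind forecast of 4.0 kcal/mol for the gap by which the trifluoromethyl member would lie below the other, both barriers taken in electronic energy above the complex of the two partners at ωB97M-V/def2-TZVP//B3LYP-D3(BJ)/def2-SVP in the gas phase, came out 4.3 kcal/mol too small.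

Now each transition state, one bond at a time. By bond order is meant the Wiberg bond order in the IAO basis, by charge the IAO charge, at B3LYP-D3(BJ)/def2-SVP. I begin at the changed group. How long is C7-C3 in each member? C7-C3 at the transition state of the trifluoromethyl member, 2.54 Å, is longer than that bond at the transition state of the ethyl member, 2.49 Å. And C8-C9, the new bond at the methyl-bearing C9? For that bond the calculation has C8-C9 at 2.49 Å at the transition state of the trifluoromethyl member, and the other member shows C8-C9 at 2.46 Å at the transition state of the ethyl member. I set the two bonds of one member side by side. C8-C9 at the transition state of the trifluoromethyl member, 2.49 Å, is shorter than C7-C3, 2.54 Å. How evenly do they progress in each member? At the transition state of the trifluoromethyl member, C8-C9 and C7-C3 are about equally far along, and at the transition state of the ethyl member, C7-C3 and C8-C9 are about equally far along. Where on the path do these saddle points stand? The transition state is early in both members. Where does the step end? The reaction energy in electronic energy between the minima at the two ends of the path at ωB97M-V/def2-TZVP//B3LYP-D3(BJ)/def2-SVP in the gas phase for the ethyl member, -87.6 kcal/mol, is higher than that for the trifluoromethyl member, -95.9 kcal/mol.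

Charge comes next. The two members are about the same in the charge on C8 and the charge on C7, all at the transition state. I turn to C3, the atom with the changed group. The charge on C3 at the transition state of the trifluoromethyl member, -0.18 e, is more negative than that at the transition state of the ethyl member, -0.10 e. At the other end of the triple bond sits C9, with its methyl group. The charge on C9 at the transition state of the trifluoromethyl member, 0.01 e, is more positive than that at the transition state of the ethyl member, -0.07 e. Which of these charges goes along with the barrier in this pair?

In this pair the lower barrier in electronic energy above the complex of the two partners at ωB97M-V/def2-TZVP//B3LYP-D3(BJ)/def2-SVP in the gas phase goes with the more positive charge on C9 at the transition state.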